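`[O:1]=[CH2:6].C[CH2:5][O:2]ON`

Two bonds have to be made and one broken. C6-O2 forms, C5-O1 forms, and C5-O2 breaks. In the reactants O1 and C6 are the two ends of the carbonyl group of `[O:1]=[CH2:6]`, and C5 is the methylene carbon bonded to O2. In the product O1 and C6 stand between C5 and O2, and C6-O1 drops to a single bond. The four reacting atoms form a ring of four at the saddle point.

What is changed between the two reactions? O2 carries a further oxygen atom in both. In the aminooxy member, `C[CH2:5][O:2]ON`, that oxygen bears an amino group; in the hydroperoxy member, `C[CH2:5][O:2]OO`, it bears a hydroxy group. The chain of heteroatoms hangs on O2, an atom that gives up one bond and receives another, and the exchanged end group sits two bonds out from it.

How high is each barrier, and what does the exchange do to it? A convention is needed here: what follows is electronic energy at B3LYP-D3/TZVP in the gas phase wherever nothing else is named, with each barrier counted from the separate reactants, each as the data set optimised it on its own. The energies are the RGD1 data set's own, at B3LYP-D3/TZVP; the set assigned each saddle point to its reaction with a trained classifier and reports no path followed from any of them at a DFT level; bond orders and charges are ours, at B3LYP-D3(BJ)/def2-SVP on the data set's geometries. On the two barriers the calculation gives this result: going from the aminooxy member to the hydroperoxy member raises the barrier in electronic energy at B3LYP-D3/TZVP in the gas phase (above the separate reactants, each as the data set optimised it on its own) by 4.9 kcal/mol, from 51.2 kcal/mol to 56.1 kcal/mol.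

What does each saddle point look like? As a yardstick, the bond orders are of Wiberg's kind, in the IAO basis, at B3LYP-D3(BJ)/def2-SVP on the data set's geometries. The varied group hangs on O2. The bond to ask about next is C6-O2, the new bond at that atom. According to the calculation, the share of its change in bond order that C6-O2 has made at the transition state of the aminooxy member, 81%, is larger than that at the transition state of the hydroperoxy member, 75%.

How does C6-O2 stand against the other new bond, C5-O1, within each member? The calculation finds that at the transition state of the aminooxy member, C6-O2 is further along than C5-O1, and that C6-O2 is further along than C5-O1 at the transition state of the hydroperoxy member.

O2 also gives up its bond to C5. How does the breaking bond compare with the new bond at the same carbon? By the calculated bond orders, C5-O2 is further along than C5-O1 at the transition state of the aminooxy member, and C5-O2 is further along than C5-O1 at the transition state of the hydroperoxy member.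

What of the remaining measures at the saddle point? Set side by side, the two members are about the same in the mean share of their change in bond order that the three forming and breaking bonds have made, the share of its change in bond order that C5-O1 has made, the share of its change in bond order that C5-O2 has made and the synchronicity, all at the transition state.

What does the product side show for the two reactions? The calculation finds that the reaction energy in electronic energy at B3LYP-D3/TZVP in the gas phase (between the molecules of the two sides, each as the data set optimised it on its own) for the aminooxy member, -18.0 kcal/mol, is lower than that for the hydroperoxy member, -15.2 kcal/mol.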